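Question: for the rearrangement `[H]/N=[C:7](/C)[N@@H+:8](C=C)[O-:1]>>[H]/N=[C:7](/C)[O:1][NH:8]C=C`, follow the path from the reactant end to the product end and say where the transition state lies, how the two changing bonds stand along the way, and how high the climb is.

Answer. Begin at the reactant end, with every bond still as drawn. In `[H]/N=[C:7](/C)[N@@H+:8](C=C)[O-:1]` the nitrogen N8 carries four substituents: a hydrogen, a vinyl group, the oxygen O1 and the carbon C7. N8 bears the formal positive charge and O1 the formal negative charge. C7 is the carbon of an imine unit; it also holds a methyl group and is doubly bonded to a nitrogen that carries one hydrogen. In the product `[H]/N=[C:7](/C)[O:1][NH:8]C=C` the same carbon is attached to O1, and O1 still sits on N8, so the chain now runs from C7 through O1 to N8. Both formal charges are gone.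

Two bonds change. C7-O1 forms. N8-C7 breaks. The bond between N8 and O1 is drawn single on both sides and stays. O1, N8 and C7 are therefore the three reacting atoms, and at the transition state they make a ring of three atoms, with C7 passing from one neighbour to the other.

What is open? Where on the path does the transition state lie? At which point does each bond reach the middle of its change? How high is the barrier, and where does the energy stand at the product end?

Two conventions come in here: bond orders are Wiberg bond orders in the IAO basis, and what follows is electronic energy at B3LYP-D3(BJ)/def2-SVP in the gas phase wherever nothing else is named, with each barrier counted from the minimum at the reactant end of the path.

The thing to look at in the opening of the stretch is the distance from O1 to C7 set against the bond that still holds C7 on N8: at 1% of the stretch of the path in which the bonds change the electronic energy at B3LYP-D3(BJ)/def2-SVP in the gas phase is 9.9 kcal/mol above the minimum at the reactant end of the path, with C7-O1 at 1.99 Å (bond order 0.18), N8-C7 at 1.51 Å (0.83).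

Next comes the top of the path. The calculation gives that the transition state lies at 24% of the stretch of the path in which the bonds change, and judged by how far the bond changes have come, the transition state is early. The climb comes out as a 16.5 kcal/mol barrier in electronic energy above the minimum at the reactant end of the path at B3LYP-D3(BJ)/def2-SVP in the gas phase. On the same geometries the calculation gives an 18.3 kcal/mol barrier in electronic energy above the minimum at the reactant end of the path at ωB97M-V/def2-TZVP//B3LYP-D3(BJ)/def2-SVP in the gas phase.

Then the two bonds, each taken by itself. For the new bond, C7-O1 reaches half of its change at 32% of the stretch of the path in which the bonds change. For the old one, N8-C7 reaches half of its change at 37% of that stretch. As for the form of the profile, the path has a single stage.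

What remains is the product end, where the points to check are the contact of C7 with O1 and its separation from N8: at 99% of the stretch of the path in which the bonds change the electronic energy at B3LYP-D3(BJ)/def2-SVP in the gas phase is -23.4 kcal/mol above the minimum at the reactant end of the path, with C7-O1 at 1.41 Å (bond order 0.92), N8-C7 at 2.19 Å (0.02).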